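`FC(F)(F)[C:3]([CH:5]=[C:6]=[O:2])=[O:4].COC[CH:7]=[O:10]>>COC[C@@H:7]1[O:4][C:3](C(F)(F)F)=[CH:5][C:6](=[O:2])[O:10]1`

`FC(F)(F)[C:3]([CH:5]=[C:6]=[O:2])=[O:4].CC[CH:7]=[O:10]>>CC[C@H:7]1[O:4][C:3](C(F)(F)F)=[CH:5][C:6](=[O:2])[O:10]1`

Taken from left to right as drawn, the one reaction is a [4+2] cycloaddition of an alpha-oxoketene with a carbonyl compound to a 1,3-dioxin-4-one and so is the other.

The single change between the two structures is the group on C7: a methoxymethyl group in the methoxymethyl member, an ethyl group in the ethyl member. On the left-hand side of each reaction stands the same alpha-oxoketene, with a trifluoromethyl group on its ketone carbon C3 and the ketene unit of C5, C6 and O2 next to that carbon. Beside it stands an aldehyde whose carbonyl is C7 and O10. On the right-hand side of each stands one molecule, built on a six-membered ring of O4, C3, C5, C6, O10 and C7. Two new bonds close that ring: O4-C7 forms and C6-O10 forms. No pair of atoms drawn bonded on the left comes apart. O4-C3 drops to a single bond, C7-O10 drops to a single bond and C5-C6 drops to a single bond, while C3-C5 rises to a double bond. The changed group sits directly on C7, an atom whose bonds change: on the left C7 is the aldehyde carbon, on the right the ring carbon between O4 and O10. Both groups join C7 through a methylene carbon, and the atoms that differ stand beyond it, further off.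

Structures are not part of the comparison: reactants and products are those optimised at B3LYP-D3(BJ)/def2-SVP for both levels; the reaction energies compared are electronic ones, for the gas phase; two reaction energies within 1.0 kcal/mol of each other are too close to call; otherwise the more negative one is named as the lower; a reaction energy is, for both members, the difference between the separate, relaxed molecules of the two sides, left-hand side subtracted from right-hand side.

The methoxymethyl member has a reaction energy of -33.9 kcal/mol at B3LYP-D3(BJ)/def2-SVP, the ethyl member one of -32.7 kcal/mol: a difference of 1.2 kcal/mol, and the methoxymethyl member lies lower.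

Taken at ωB97M-V/def2-TZVP, the reaction energy is -32.2 kcal/mol in the methoxymethyl member's case and -32.0 kcal/mol in the ethyl member's; neither is named as the lower, since 0.2 kcal/mol is too close to call.

The ethyl member's reaction energy less the methoxymethyl member's equals the energy of an exchange on paper, in which the ethyl member's reaction runs forwards and the methoxymethyl member's backwards.

Between B3LYP-D3(BJ)/def2-SVP and ωB97M-V/def2-TZVP the shifts in reaction energy are +1.7 kcal/mol for the methoxymethyl member, +0.7 kcal/mol for the ethyl member; the difference between the two changes by 1.0 kcal/mol, from +1.2 kcal/mol to +0.2 kcal/mol.

In this class, where 824 pairs of 468 reactions are counted, this change of level shifts a reaction energy by 1.3 kcal/mol and the difference within a pair by 0.6 kcal/mol, median sizes; in eight pairs out of ten the difference changes by at most 1.4 kcal/mol; ranking is possible at B3LYP-D3(BJ)/def2-SVP for 551 pairs: at ωB97M-V/def2-TZVP the ranking comes out the same in 472, opposite in 1, too close to call in 78; that count includes this pair.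

For a pair of the class that was not counted, estimate the difference at ωB97M-V/def2-TZVP by the one at B3LYP-D3(BJ)/def2-SVP; eight times out of ten the two lie within 1.4 kcal/mol; of the 551 ranked pairs the ranking survives in 472; for a single reaction energy the median shift is 1.3 kcal/mol, two times the difference's 0.6 kcal/mol or more; the counts compare one setting with the other and give no verdict on either level.

This pair's own difference changes by 1.0 kcal/mol between the two settings, within the rule's 1.4 kcal/mol; the methoxymethyl member lies lower at B3LYP-D3(BJ)/def2-SVP, while at ωB97M-V/def2-TZVP no lower member can be named.

How often such an estimate holds was counted on some computed cases of the class; for further cases it may hold less often.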